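`C[C@@H:4]1[CH:5]=[C:8](c2ccccn2)[CH2:1][S:9]1(=O)=O`

I start with what is drawn. C4 carries a methyl group and is bonded to S9. C1 is a methylene end, also bonded to S9. S9 carries two oxygens. C8 carries the pyridyl ring and is double-bonded to C5. The reactant holds a five-membered ring.

The step as drawn is `C[C@@H:4]1[CH:5]=[C:8](c2ccccn2)[CH2:1][S:9]1(=O)=O>>C/[CH:4]=[CH:5]\[C:8](c1ccccn1)=[CH2:1].O=[S:9]=O`.

I commit to the bond changes. C4-S9 breaks and C1-S9 breaks. C4-C5 rises to a double bond, C8-C1 rises to a double bond, and C5-C8 drops to a single bond.

The step drawn here, read from left to right, is a cheletropic loss of sulfur dioxide from a 3-sulfolene to a diene.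

Before any number, I go through a forecaster's reasoning from these structures. The forecaster reasoned that the methyl group would weaken C4-S9 a little. It reasoned that the pyridyl group would extend conjugation in the diene and should trim the barrier slightly against the parent ring. The forecaster argued that two strong bonds to sulfur would give way to a pi bond and a stable sulfur dioxide molecule. The forecaster expected the electronic reaction energy to stay uphill on those terms. It reasoned that the pyridyl group would trim that climb further.

Now I need a convention, then the height of the saddle point.

The level is ωB97M-V/def2-TZVP//B3LYP-D3(BJ)/def2-SVP in the gas phase and the energies are given in electronic energy, unless something else is named; a barrier is counted from the reactant at its lowest located minimum.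

The calculation arrives at a 38.9 kcal/mol barrier in electronic energy above the reactant at its lowest located minimum at ωB97M-V/def2-TZVP//B3LYP-D3(BJ)/def2-SVP in the gas phase.

The blind forecast of 33.0 kcal/mol for the barrier in electronic energy above the reactant at its lowest located minimum at ωB97M-V/def2-TZVP//B3LYP-D3(BJ)/def2-SVP in the gas phase was 5.9 kcal/mol too low.

That is one number for this saddle point, and I keep going through the others. Zero-point energy is the vibrational energy a molecule keeps even in its lowest state. Adding it brings me to a 36.8 kcal/mol barrier in electronic energy with zero-point energy above the reactant at its lowest located minimum at ωB97M-V/def2-TZVP//B3LYP-D3(BJ)/def2-SVP in the gas phase. Thermal terms come next, and I reach a 37.2 kcal/mol barrier in enthalpy above the reactant at its lowest located minimum at ωB97M-V/def2-TZVP//B3LYP-D3(BJ)/def2-SVP in the gas phase. The entropy term takes me to a 36.1 kcal/mol barrier in free energy (harmonic, 1 atm) above the reactant at its lowest located minimum at ωB97M-V/def2-TZVP//B3LYP-D3(BJ)/def2-SVP in the gas phase. Swapping the treatment of the low modes gives a 36.2 kcal/mol barrier in free energy (low modes after Grimme, 1 atm) above the reactant at its lowest located minimum at ωB97M-V/def2-TZVP//B3LYP-D3(BJ)/def2-SVP in the gas phase. Now I switch the standard state and note a 36.1 kcal/mol barrier in free energy (harmonic, 1 M) above the reactant at its lowest located minimum at ωB97M-V/def2-TZVP//B3LYP-D3(BJ)/def2-SVP in the gas phase. Swapping the low modes once more gives a 36.2 kcal/mol barrier in free energy (low modes after Grimme, 1 M) above the reactant at its lowest located minimum at ωB97M-V/def2-TZVP//B3LYP-D3(BJ)/def2-SVP in the gas phase.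

Next I freeze the geometries and change only the method of the energy.

With the saddle point and the minima on both sides kept as optimised at B3LYP-D3(BJ)/def2-SVP, the barrier in electronic energy above the reactant at its lowest located minimum in the gas phase comes to 24.3 kcal/mol at B3LYP-D3(BJ)/def2-SVP, 29.4 kcal/mol at B3LYP-D3(BJ)/def2-TZVP, 35.3 kcal/mol at M06-2X/6-31G(d), 37.4 kcal/mol at PBE0-D3(BJ)/def2-TZVP and 38.9 kcal/mol at ωB97M-V/def2-TZVP.

I take the shifts in turn. In electronic energy in the gas phase, the change from B3LYP-D3(BJ)/def2-SVP to B3LYP-D3(BJ)/def2-TZVP//B3LYP-D3(BJ)/def2-SVP raises the barrier, counted from the reactant at its lowest located minimum, by 5.1 kcal/mol. Next, in electronic energy in the gas phase, the change from B3LYP-D3(BJ)/def2-SVP to M06-2X/6-31G(d)//B3LYP-D3(BJ)/def2-SVP raises the barrier, counted from the reactant at its lowest located minimum, by 11.0 kcal/mol. Then, in electronic energy in the gas phase, the change from B3LYP-D3(BJ)/def2-SVP to PBE0-D3(BJ)/def2-TZVP//B3LYP-D3(BJ)/def2-SVP raises the barrier, counted from the reactant at its lowest located minimum, by 13.1 kcal/mol.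

Continuum solvent comes last. Going from the gas phase to a conductor-like polarizable continuum model of toluene at B3LYP-D3(BJ)/def2-SVP, in electronic energy, moves the barrier, counted from the reactant at its lowest located minimum, by 0.7 kcal/mol, which counts as about the same. Next, going from the gas phase to the SMD (solvation model based on density) continuum model of toluene at B3LYP-D3(BJ)/def2-SVP, in electronic energy, moves the barrier, counted from the reactant at its lowest located minimum, by 0.6 kcal/mol, which counts as about the same. Then, going from the gas phase to the SMD (solvation model based on density) continuum model of acetonitrile at B3LYP-D3(BJ)/def2-SVP, in electronic energy, raises the barrier, counted from the reactant at its lowest located minimum, by 1.1 kcal/mol.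

Now I follow the step to its end. The path shows a reaction energy of 0.0 kcal/mol in electronic energy between the minima at the two ends of the path at B3LYP-D3(BJ)/def2-SVP in the gas phase. I write down a reaction energy of 12.5 kcal/mol in electronic energy between the minima at the two ends of the path at ωB97M-V/def2-TZVP//B3LYP-D3(BJ)/def2-SVP in the gas phase. I also take a reaction energy of 21.3 kcal/mol in electronic energy between the separate, relaxed molecules of the two sides at ωB97M-V/def2-TZVP//B3LYP-D3(BJ)/def2-SVP in the gas phase.

The blind forecast of 8.0 kcal/mol for the reaction energy in electronic energy between the separate, relaxed molecules of the two sides at ωB97M-V/def2-TZVP//B3LYP-D3(BJ)/def2-SVP in the gas phase was 13.3 kcal/mol too low.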